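`CC[C:7]#[C:8][CH2:5][B:9]1OCCO1.C[CH:4]=[O:2]`

On the board we have three bonds to settle: C7-C4 and B9-O2 have to form and C5-B9 has to break, and this is the whole step as drawn: `CC[C:7]#[C:8][CH2:5][B:9]1OCCO1.C[CH:4]=[O:2]>>CC[C:7](=[C:8]=[CH2:5])[C@@H:4](C)[O:2][B:9]1OCCO1`. Let us read along the chain. The boron is bonded to C5 on the left and to O2 on the right, and it stays inside its five-membered ring with two oxygens. C8-C5 rises to a double bond and O2-C4 drops to a single bond. C7-C8 is triple on the left and double on the right, so we end with two double bonds that share C8. The step drawn here, read from left to right, is a propargylboration of an aldehyde, in which the far end of the triple bond takes the carbonyl carbon over a ring of six.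

Now our question: how high is the saddle point on this path? What kind of energy do we mean when we quote that height, and from which zero do we count it? Let us take those in turn, and begin with a convention. We agree on this: unless something else is named, an energy here is an electronic energy at ωB97M-V/def2-TZVP on geometries from B3LYP-D3(BJ)/def2-SVP in the gas phase and a barrier is counted from the separated molecules. The bare number from the calculation is a barrier of 4.7 kcal/mol above the separated molecules, in electronic energy at ωB97M-V/def2-TZVP//B3LYP-D3(BJ)/def2-SVP in the gas phase.

Now we walk along the kinds of energy, one at a time, with the zero held at the separated molecules. With zero-point energy on the board we write a barrier of 6.7 kcal/mol above the separated molecules, in electronic energy with zero-point energy at ωB97M-V/def2-TZVP//B3LYP-D3(BJ)/def2-SVP in the gas phase. Moving on to enthalpy, we write a barrier of 5.2 kcal/mol above the separated molecules, in enthalpy at ωB97M-V/def2-TZVP//B3LYP-D3(BJ)/def2-SVP in the gas phase. Free energy comes next, and the harmonic treatment gives a barrier of 22.8 kcal/mol above the separated molecules, in free energy (harmonic, 1 atm) at ωB97M-V/def2-TZVP//B3LYP-D3(BJ)/def2-SVP in the gas phase. Treating the low modes after Grimme, we arrive at a barrier of 21.5 kcal/mol above the separated molecules, in free energy (low modes after Grimme, 1 atm) at ωB97M-V/def2-TZVP//B3LYP-D3(BJ)/def2-SVP in the gas phase.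

There is one more thing to choose. The standard state of a free energy for dissolved species is the reference concentration at which each species is taken, a molar concentration in place of a gas pressure. With that choice the harmonic treatment gives a barrier of 20.9 kcal/mol above the separated molecules, in free energy (harmonic, 1 M) at ωB97M-V/def2-TZVP//B3LYP-D3(BJ)/def2-SVP in the gas phase. The low modes after Grimme give a barrier of 19.6 kcal/mol above the separated molecules, in free energy (low modes after Grimme, 1 M) at ωB97M-V/def2-TZVP//B3LYP-D3(BJ)/def2-SVP in the gas phase.

So far each number starts from the separated molecules. From where else can we count? The two partners also form a complex, and that minimum at the reactant end of the path is a zero of its own. From that complex we find a barrier of 12.4 kcal/mol above the complex of the two partners, in electronic energy at ωB97M-V/def2-TZVP//B3LYP-D3(BJ)/def2-SVP in the gas phase. The free energy with low modes after Grimme and the molar state, taken from the same complex, is a barrier of 15.9 kcal/mol above the complex of the two partners, in free energy (low modes after Grimme, 1 M) at ωB97M-V/def2-TZVP//B3LYP-D3(BJ)/def2-SVP in the gas phase. How far apart do the two zeros lie? Counted from the complex of the two partners the barrier in electronic energy at B3LYP-D3(BJ)/def2-SVP in the gas phase is 10.1 kcal/mol higher than counted from the separated molecules. The depth of the complex is no sharp number here: in a double-zeta basis close partners borrow each other's basis functions, and that lowers both the complex and the transition state by a few kcal/mol against the separated molecules.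

Where does the step lead? The path shows a reaction energy that comes to -33.0 kcal/mol between the minima at the two ends of the path, in electronic energy at B3LYP-D3(BJ)/def2-SVP in the gas phase. It also shows a reaction energy that comes to -32.4 kcal/mol between the minima at the two ends of the path, in electronic energy at ωB97M-V/def2-TZVP//B3LYP-D3(BJ)/def2-SVP in the gas phase.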